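In `C[Si](C)(C)[CH:3]=[N+:8]=[N-:4].C[C:2]#[C:9]C=O>>C[Si](C)(C)[C@H:3]1[N:8]=[N:4][C:2](C)=[C:9]1C=O`, two new bonds have to be made, C3-C9 and N4-C2, and a ring of five atoms closes through C3, N8, N4, C2 and C9. The bond C3-N8 drops to a single bond and the triple bond C9-C2 ends as a double bond; the drawing shows no bond cut outright. C3 carries the trimethylsilyl group and one hydrogen, C2 a methyl group and C9 the formyl group. The new bonds tie the two ends of the chain C3, N8, N4 to the two carbons of the triple bond. The step drawn here, read from left to right, is a 1,3-dipolar cycloaddition of a diazo compound to an alkyne.

How high is the climb to the saddle point of this step? And what becomes of that height when the kind of energy or the level of theory is changed? Energies are given in electronic energy at ωB97M-V/def2-TZVP//B3LYP-D3(BJ)/def2-SVP in the gas phase and a barrier is counted from the separated molecules, unless something else is named. The calculation finds a 13.8 kcal/mol barrier above the separated molecules, in electronic energy at ωB97M-V/def2-TZVP//B3LYP-D3(BJ)/def2-SVP in the gas phase.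

The kinds of energy come next, beginning from this bare electronic energy. The first correction brings in the vibrations of the molecules at rest, and the step then has a 15.1 kcal/mol barrier above the separated molecules, in electronic energy with zero-point energy at ωB97M-V/def2-TZVP//B3LYP-D3(BJ)/def2-SVP in the gas phase. On the geometry's own level, at B3LYP-D3(BJ)/def2-SVP in the gas phase, electronic energy with zero-point energy in place of electronic energy raises the barrier, counted from the separated molecules, by 1.3 kcal/mol. The next kind on the way is enthalpy, with a 14.4 kcal/mol barrier above the separated molecules, in enthalpy at ωB97M-V/def2-TZVP//B3LYP-D3(BJ)/def2-SVP in the gas phase. At B3LYP-D3(BJ)/def2-SVP in the gas phase, enthalpy in place of electronic energy moves the barrier, counted from the separated molecules, by 0.6 kcal/mol: the two values count as about the same.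

Free energy is the next kind, and the saddle point now stands at a 29.1 kcal/mol barrier above the separated molecules, in free energy (harmonic, 1 atm) at ωB97M-V/def2-TZVP//B3LYP-D3(BJ)/def2-SVP in the gas phase. Its counterpart on the geometry's own level is this: at B3LYP-D3(BJ)/def2-SVP in the gas phase, free energy (harmonic, 1 atm) in place of electronic energy raises the barrier, counted from the separated molecules, by 15.3 kcal/mol. The treatment of the low modes is a further choice, and it gives a 29.1 kcal/mol barrier above the separated molecules, in free energy (low modes after Grimme, 1 atm) at ωB97M-V/def2-TZVP//B3LYP-D3(BJ)/def2-SVP in the gas phase. The standard state is the reference concentration of a dissolved species, the fixed amount per volume at which its free energy is quoted. With that reference, the harmonic treatment gives a 27.2 kcal/mol barrier above the separated molecules, in free energy (harmonic, 1 M) at ωB97M-V/def2-TZVP//B3LYP-D3(BJ)/def2-SVP in the gas phase. The low-mode treatment gives a 27.2 kcal/mol barrier above the separated molecules, in free energy (low modes after Grimme, 1 M) at ωB97M-V/def2-TZVP//B3LYP-D3(BJ)/def2-SVP in the gas phase. For the harmonic case on the geometry's own level, at B3LYP-D3(BJ)/def2-SVP in the gas phase, free energy (harmonic, 1 M) in place of electronic energy raises the barrier, counted from the separated molecules, by 13.4 kcal/mol.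

The level of theory is the other thing that moves the number, and the geometries stay fixed while it changes. Level after level on the same structures (the saddle point and the minima on both sides, from B3LYP-D3(BJ)/def2-SVP), the barrier in electronic energy above the separated molecules in the gas phase reads 8.0 kcal/mol at B3LYP-D3(BJ)/def2-SVP, 6.9 kcal/mol at B3LYP-D3(BJ)/6-31G(d), 14.1 kcal/mol at ωB97X-D/6-311+G(d,p), 12.2 kcal/mol at ωB97X-D/def2-SVP and 13.8 kcal/mol at ωB97M-V/def2-TZVP. How far does each of the other levels stand from the one that supplied the geometries? Set against B3LYP-D3(BJ)/def2-SVP, B3LYP-D3(BJ)/6-31G(d)//B3LYP-D3(BJ)/def2-SVP lowers the barrier, counted from the separated molecules, by 1.1 kcal/mol; both barriers are in electronic energy in the gas phase. Set against B3LYP-D3(BJ)/def2-SVP, ωB97X-D/def2-SVP//B3LYP-D3(BJ)/def2-SVP raises the barrier, counted from the separated molecules, by 4.2 kcal/mol; both barriers are in electronic energy in the gas phase. Set against B3LYP-D3(BJ)/def2-SVP, ωB97X-D/6-311+G(d,p)//B3LYP-D3(BJ)/def2-SVP raises the barrier, counted from the separated molecules, by 6.1 kcal/mol; both barriers are in electronic energy in the gas phase.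

Where does the step lead? The path ends at the closed ring. The step shows a -50.4 kcal/mol reaction energy between the minima at the two ends of the path, in electronic energy at B3LYP-D3(BJ)/def2-SVP in the gas phase. The step has a -54.4 kcal/mol reaction energy between the minima at the two ends of the path, in electronic energy at ωB97M-V/def2-TZVP//B3LYP-D3(BJ)/def2-SVP in the gas phase.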